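`Cl/[CH:4]=[CH:1]/[CH2:8][N:2]=[N+:5]=[N-:7]>>Cl[C@H:4]([N:7]=[N+:5]=[N-:2])[CH:1]=[CH2:8]`

`O=[N+]([O-])c1cccc(/[CH:4]=[CH:1]/[CH2:8][N:2]=[N+:5]=[N-:7])c1>>O=[N+]([O-])c1cccc([C@H:4]([N:7]=[N+:5]=[N-:2])[CH:1]=[CH2:8])c1`

Each of the two reactions drawn here, read from left to right, is a [3,3]-sigmatropic shift of an allylic azide (Winstein rearrangement).

A single group separates the two starting materials: C4 carries a chlorine atom in the chloro member and a 3-nitrophenyl ring in the 3-nitrophenyl member. That group sits directly on C4, one of the atoms that gains a bond. In the 3-nitrophenyl member, the ring is joined to C4 through one ring carbon, and the nitro group stands at the meta position of that ring, away from the reacting atoms.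

The rest of the frame is common to both. Each starting material is an allylic azide built on a three-carbon chain. The methylene carbon C8 holds the azide through N2, and the three nitrogens run in the order N2, N5, N7, with N7 at the free end. C8 is bonded to C1, and a double bond joins C1 to C4.

In both reactions, N7-C4 forms and N2-C8 breaks. In the same step, C1-C4 drops to a single bond and C8-C1 rises to a double bond. The azide has changed ends: N7 is now the nitrogen attached to carbon, and N2 is the free end.

Each product is again an allylic azide, now with a terminal vinyl group made up of C1 and C8. Its C4 is a stereocentre bearing hydrogen, the azide, the vinyl group and either the chlorine atom or the 3-nitrophenyl ring.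

The barriers are given in electronic energy, all of them at B3LYP-D3(BJ)/def2-SVP; gaps of 1.0 kcal/mol or less are left uncalled; each structure is the one optimised in the gas phase, with the solvent model added by a single-point calculation; a barrier means, for both members, the height above the reactant at its lowest located minimum.

In the gas phase one finds a barrier of 27.1 kcal/mol for the chloro member and of 25.8 kcal/mol for the 3-nitrophenyl member; between the two lies a gap of 1.3 kcal/mol, the 3-nitrophenyl member being the lower.

For the chloro member the barrier in a conductor-like polarizable continuum model of toluene is 26.3 kcal/mol, for the 3-nitrophenyl member it is 24.7 kcal/mol; between the two lies a gap of 1.6 kcal/mol, the 3-nitrophenyl member being the lower.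

The barriers move by -0.8 kcal/mol for the chloro member and by -1.1 kcal/mol for the 3-nitrophenyl member between the gas phase and the conductor-like model of toluene; the 3-nitrophenyl member's barrier less the chloro member's makes a gap of -1.3 kcal/mol before the change and of -1.6 kcal/mol after, a move of 0.3 kcal/mol.

Over 106 counted pairs, made of 82 reactions of this class, a single barrier moves by a median of 0.8 kcal/mol, the gap of a pair by a median of 0.7 kcal/mol, signs left aside; eight of ten gaps stay within 1.0 kcal/mol; of the 92 pairs whose gap is called in the gas phase, the order in the conductor-like model of toluene is the same in 91, the reverse in none and too close to call in 1; this pair is one of those counted.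

With a further pair of the class in view, carry the gap over from the gas phase to the conductor-like model of toluene unchanged and allow 1.0 kcal/mol, which covers eight cases of ten; the barriers themselves move somewhat further: 0.8 kcal/mol in the median against 0.7 kcal/mol, less than twice as far; what is counted is what the change of medium does to a pair's gap, not the error of the continuum model.

This pair's own move of the gap, 0.3 kcal/mol, lies within the 1.0 kcal/mol that covers eight cases of ten; the pair's order holds: the 3-nitrophenyl member has the lower barrier in the gas phase and in the conductor-like model of toluene.

How often such an estimate holds was counted on some computed cases of the class; for further cases it may hold less often.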